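`Clc1cccc(-c2cc[n:2]cc2)c1.[CH2:3]1[O:4][O:9]1`

The ring nitrogen N2 of the pyridine carries no substituent, and both ring carbons next to it bear only hydrogen. The ring carbon opposite N2 bears a meta-chlorophenyl group. The partner is a three-membered ring of one methylene carbon and two oxygens. Here C3 is the methylene carbon, and O4 and O9 are the oxygens, bonded to each other and each to C3. The reaction as drawn is `Clc1cccc(-c2cc[n:2]cc2)c1.[CH2:3]1[O:4][O:9]1>>Clc1cccc(-c2cc[n+:2]([O-:4])cc2)c1.[CH2:3]=[O:9]`. As drawn, from left to right, this step is an oxidation of a pyridine at nitrogen to its N-oxide by a dioxirane. In the drawn structures N2-O4 forms, O4-O9 breaks and O4-C3 breaks, so O4 leaves the ring and ends on N2. O9 stays on C3, and O9-C3 rises to a double bond.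

From these structures the forecaster reasoned that the lone pair of N2 would attack O4 along the line of the weak O4-O9 bond. O4-O9 was expected to stretch and break as N2 pushed in, since that cleavage should be coupled directly to the attack. O4-C3 should then lag behind, as a consequence of the carbonyl starting to form. The forecaster therefore expected one transition state on a path in two recognizable stages: N2-O4 formation with O4-O9 rupture should come first, and O4-C3 rupture with carbonyl formation should come second. The forecaster argued that exchanging the peroxide for a carbonyl and a nitrogen-oxide should make the step strongly exothermic, and that this should place the transition state early. The forecaster thought that the chlorine on the aryl group would make N2 a slightly weaker nucleophile, and that the unsubstituted C3 should keep the oxidant reactive enough for a low barrier.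

Now to the computed path. The setting, unless another is named: electronic energy, B3LYP-D3(BJ)/def2-SVP, the gas phase, with a barrier measured from the complex of the two partners. By bond order is meant the Wiberg bond order in the IAO basis, by charge the IAO charge. The atom to watch is O4, with its bonds to N2, O9 and C3: 2% into the stretch of the path in which the bonds change, the electronic energy at B3LYP-D3(BJ)/def2-SVP in the gas phase stands at 8.5 kcal/mol above the complex of the two partners; N2-O4 is 2.21 Å long (bond order 0.09), O4-O9 is 1.56 Å long (0.87), O4-C3 is 1.37 Å long (0.97).

Where does the transition state lie? The transition state is reached at 40% of the stretch of the path in which the bonds change. Looking again at O4 and its three bonds, 40% into the stretch of the path in which the bonds change, the electronic energy at B3LYP-D3(BJ)/def2-SVP in the gas phase stands at 16.6 kcal/mol above the complex of the two partners; N2-O4 is 1.77 Å long (bond order 0.51), O4-O9 is 1.95 Å long (0.44), O4-C3 is 1.45 Å long (0.83).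

How far have the bonds come at that point? The blind forecast that the transition state would be early holds: early or late is judged here by the bond orders: on average the three forming and breaking bonds have come 36% of their way at the transition state (early under 40%, late over 60%), which makes it early; the place on the way, in per cent of the stretch, is a second measure.

Do O4-O9 and O4-C3 change together or one after the other? The blind forecast that O4-O9 would change before O4-C3 along the path holds: along the path O4-O9 changes before O4-C3. For the two breaking bonds, O4-O9 is half changed at 37% of the stretch of the path in which the bonds change, and O4-C3 is half changed at 63% of that stretch. For the forming bond, N2-O4 is half changed at 47% of that stretch. Now the form of the whole path: the blind forecast that the path would run in two stages does not hold: the path runs in one stage.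

How high is the climb? The energy profile carries a 25.3 kcal/mol barrier in electronic energy above the complex of the two partners at ωB97M-V/def2-TZVP//B3LYP-D3(BJ)/def2-SVP in the gas phase. On the path itself stands a 16.6 kcal/mol barrier in electronic energy above the complex of the two partners at B3LYP-D3(BJ)/def2-SVP in the gas phase. The blind forecast of 13.0 kcal/mol for the barrier in electronic energy above the complex of the two partners at B3LYP-D3(BJ)/def2-SVP in the gas phase turned out 3.6 kcal/mol too low.

From the point at 40% of the stretch of the path in which the bonds change, the energy has 49.6 kcal/mol yet to fall to the minimum at the product end of the path. The step shows a reaction energy that comes to -33.0 kcal/mol in electronic energy between the minima at the two ends of the path at B3LYP-D3(BJ)/def2-SVP in the gas phase. With the geometries unchanged, a better level, ωB97M-V/def2-TZVP, gives this step a reaction energy of -26.0 kcal/mol.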